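`CS[C:8](=[S:1])[O:6][c:5]1ccccc1OC(C)C>>CS[C:8]([S:1][c:5]1ccccc1OC(C)C)=[O:6]`

`CS[C:8](=[S:1])[O:6][c:5]1ccccc1-c1ccc(Br)cc1>>CS[C:8]([S:1][c:5]1ccccc1-c1ccc(Br)cc1)=[O:6]`

Each of the two reactions drawn here, read from left to right, is a 1,3 shift of an aryl group from oxygen to sulfur in O-aryl thiono compounds.

One group on the aryl ring is all that separates the two starting materials: the isopropoxy member carries an isopropoxy group at the spot where the 4-bromophenyl member carries a 4-bromophenyl ring. The rest of the skeleton is common to both. A benzene ring is tied through its carbon C5 to oxygen O6, O6 is tied to C8, and C8 holds a double bond to sulfur S1 and a single bond to a methylthio group.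

The bond changes are the same in both reactions. C5-S1 forms and C5-O6 breaks, while O6-C8 rises to a double bond and C8-S1 drops to a single bond. The methylthio group stays on C8.

The changed group sits on the ring carbon right next to C5, the atom that swaps oxygen for sulfur. In the isopropoxy member, an oxygen links that ring carbon to a carbon bearing two methyl groups. In the 4-bromophenyl member, a second benzene ring is joined there directly, carbon to carbon, with bromine at the para position of that second ring.

Each product is an isomer of its starting material: a carbonyl compound with two sulfurs on C8, one bearing the methyl group and the other, S1, bearing the aryl ring. The isopropoxy group or the 4-bromophenyl ring stays in place on that aryl ring, now next to the carbon that holds sulfur.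

The geometries come from B3LYP-D3(BJ)/def2-SVP for both kinds of energy, the harmonic frequencies from the same level; two barriers that lie 1.0 kcal/mol or less apart count as too close to call; either member's barrier starts from the reactant at its lowest located minimum; the barriers are given at B3LYP-D3(BJ)/def2-SVP, in the gas phase, all of them; 298.15 K and 1 atm, ideal gas, are the conditions of the free energies.

In electronic energy one finds a barrier of 42.8 kcal/mol for the isopropoxy member and of 40.8 kcal/mol for the 4-bromophenyl member: the 4-bromophenyl member has the lower barrier, by 2.0 kcal/mol.

In free energy the barrier is 40.7 kcal/mol for the isopropoxy member and 39.4 kcal/mol for the 4-bromophenyl member; the 4-bromophenyl member's is the lower by 1.3 kcal/mol.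

With the change of the kind of energy the isopropoxy member's barrier moves by -2.1 kcal/mol and the 4-bromophenyl member's by -1.4 kcal/mol; with its sign, as the 4-bromophenyl member's barrier less the isopropoxy member's, the gap reads -2.0 kcal/mol and then -1.3 kcal/mol: a move of 0.7 kcal/mol.

Over 160 counted pairs, made of 145 reactions of this class, a single barrier moves by a median of 1.4 kcal/mol, the gap of a pair by a median of 0.3 kcal/mol, signs left aside; eight of ten gaps stay within 0.5 kcal/mol; taken over the 41 pairs whose gap is called in electronic energy: the same order in free energy in 29, the other order in none, too close to call in 12; the class's count takes in this pair too.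

With a further pair of the class in view, what the gap is in electronic energy serves as the estimate in free energy, and eight of ten stay within 0.5 kcal/mol of that; the barriers themselves move at least twice as far: 1.4 kcal/mol in the median against 0.3 kcal/mol; the 0.5 kcal/mol comes from the spread of the gaps' moves and says nothing of the error of the harmonic treatment.

The gap of this pair moves by 0.7 kcal/mol, which lies beyond the 0.5 kcal/mol that covers eight cases of ten; the order of the two holds, with the 4-bromophenyl member the lower in electronic energy as in free energy.

How often such an estimate holds was counted on some computed cases of the class; for further cases it may hold less often.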